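Start with the groups in the drawing, `CO[C:4]1=[C:6](COC(C)=O)[CH2:8][N:1]=[N:5][CH2:9]1>>CO[C:4]([C:6](COC(C)=O)=[CH2:8])=[CH2:9].[N:1]#[N:5]`: C4 carries a methoxy group, and C6 carries a methylene whose oxygen bears an acetyl group, which makes an acetate ester on a side chain of the ring. The step drawn here, read from left to right, is a retro-Diels-Alder loss of dinitrogen from a 3,6-dihydropyridazine to a diene.

The starting molecule is a six-membered ring of four carbons and two nitrogens. Going round it from the methoxy carbon, C4 is double-bonded to C6, and C6 is singly bonded to the ring methylene C8. C8 is bonded to N1, N1 is double-bonded to N5, N5 is bonded to the ring methylene C9, and C9 is bonded to C4. Each nitrogen therefore has one ring carbon as its neighbour, and each of those carbons bears two hydrogens and no other group. The two substituted carbons, C4 and C6, bear no hydrogen and are bonded to no nitrogen.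

Two bonds break: C8-N1 and C9-N5. The other four changes are on bonds already present in the ring. C8-C6 rises to a double bond, C4-C9 rises to a double bond, C6-C4 drops to a single bond, and N5-N1 rises to a triple bond. The methoxy group and the acetate side chain appear in none of these changes as drawn.

Dinitrogen comes away as one product. The other is an open chain of four carbons with a double bond at each end: C8 and C9 are now terminal methylenes, joined through C6 and C4, which keep the acetate side chain and the methoxy group.

Counted from the reactant at its lowest located minimum; in this class one molecule passes through the saddle point; all at B3LYP-D3(BJ)/def2-SVP in the gas phase, the geometries and harmonic frequencies too. Zero-point energy is what a molecule's vibrations keep at absolute zero; a barrier takes in its change from starting point to saddle point. A correction of -1.5 kcal/mol leads from 10.6 kcal/mol in electronic energy to 9.1 kcal/mol with zero-point energy. Over 337 counted reactions of the class: a median of -1.8 kcal/mol, -2.0 kcal/mol to -1.6 kcal/mol for four in five. What to try on a further reaction of the class: take off 1.8 kcal/mol, allow a margin of 0.2 kcal/mol; at least four cases in five stayed inside that. Here: 8.8 kcal/mol with the median correction, 9.1 kcal/mol by the calculation: 0.3 kcal/mol apart, outside the margin.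

How often such an estimate holds was counted on some computed cases of the class; for further cases it may hold less often.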